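`COC(=O)[C:2](C#N)=[N+:4]=[N-:9].N#C[CH:1]=[CH2:7]`

Two bonds have to be made: C2-C1 forms and N9-C7 forms. No bond is broken outright. The partners are `COC(=O)[C:2](C#N)=[N+:4]=[N-:9]` and `N#C[CH:1]=[CH2:7]`, and what they give is `COC(=O)[C@:2]1(C#N)[N:4]=[N:9][CH2:7][C@H:1]1C#N`.

What else changes in the drawn structures? C2-N4 drops to a single bond, and C1-C7 drops to a single bond as well. C2 carries the ester group and a cyano group, while C1 carries the cyano group of the alkene and C7 is its methylene end. N9 is the terminal nitrogen of the diazo unit, joined to C2 through N4.

What shape does the saddle point have? The reacting atoms C2, N4, N9, C7 and C1 form a ring of five atoms there, with the ester carbonyl group s-cis to the reacting C2-N4 double bond. The saddle point and the minima on both sides were optimised at B3LYP-D3(BJ)/def2-SVP, and every other level named below is a single point on those structures.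

How high is the barrier, and what does the step give back? One convention comes before any energy: what follows is electronic energy at B3LYP-D3(BJ)/def2-SVP in the gas phase wherever nothing else is named, with each barrier counted from the separated molecules. For the approach of the two molecules the calculation finds a 17.4 kcal/mol barrier in electronic energy above the separated molecules at B3LYP-D3(BJ)/def2-SVP in the gas phase. Across the whole step it gives a -17.8 kcal/mol reaction energy in electronic energy between the separate, relaxed molecules of the two sides at B3LYP-D3(BJ)/def2-SVP in the gas phase.

What does the next level say of the same structures? The computed result is a 19.4 kcal/mol barrier in electronic energy above the separated molecules at M06-2X/6-31G(d)//B3LYP-D3(BJ)/def2-SVP in the gas phase. Against the geometry's own level, in electronic energy in the gas phase, the change from B3LYP-D3(BJ)/def2-SVP to M06-2X/6-31G(d)//B3LYP-D3(BJ)/def2-SVP raises the barrier, counted from the separated molecules, by 2.0 kcal/mol. The ring closure comes with a -25.8 kcal/mol reaction energy in electronic energy between the separate, relaxed molecules of the two sides at M06-2X/6-31G(d)//B3LYP-D3(BJ)/def2-SVP in the gas phase.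

And the remaining level? Here the saddle point stands at a 22.7 kcal/mol barrier in electronic energy above the separated molecules at ωB97X-D/6-311+G(d,p)//B3LYP-D3(BJ)/def2-SVP in the gas phase. The product side comes out as a -22.5 kcal/mol reaction energy in electronic energy between the separate, relaxed molecules of the two sides at ωB97X-D/6-311+G(d,p)//B3LYP-D3(BJ)/def2-SVP in the gas phase. As for the distance from the starting value, in electronic energy in the gas phase, the change from B3LYP-D3(BJ)/def2-SVP to ωB97X-D/6-311+G(d,p)//B3LYP-D3(BJ)/def2-SVP raises the barrier, counted from the separated molecules, by 5.3 kcal/mol.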